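In `Brc1cc[n:1][c:6]([N:2]=[N+:4]=[N-:7])c1>>Brc1cc[n:1]2[n:7][n:4][n:2][c:6]2c1`, the left side is a pyridine ring with an azide group on C6, directly beside the ring nitrogen N1. A bromine sits on a ring carbon separated from C6 by one unsubstituted ring carbon. The step drawn here, read from left to right, is an azide-tetrazole ring closure.

What is each molecule? The reactant has one ring of six atoms and an open chain of three nitrogens: N2 is bound to C6, N4 stands in the middle with a formal positive charge, and N7 stands at the end with a formal negative charge. The product is a bicycle with no formal charges, in which a five-membered ring of N1, N7, N4, N2 and C6 shares N1 and C6 with the six-membered ring.

Which bonds are new, and which are gone? N1-N7 forms, joining the end of the chain to the ring nitrogen and closing the five-membered ring. No bond between two atoms is lost as drawn. C6-N2, drawn single on the left, gains double-bond character on the right.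

What surrounds the two atoms of the new bond? Neither carries a hydrogen on either side. On the left, N1 has two ring neighbours and N7 has N4 as its one partner. On the right, N1 has three bonded neighbours, all ring atoms, and N7 has two, N1 and N4.

The geometries come from B3LYP-D3(BJ)/def2-SVP and stay the same at both levels; all energies are electronic energies in the gas phase; by reaction energy is meant the difference between the reactant and the product, each at its lowest located minimum. The reaction energy of this step is -0.8 kcal/mol at M06-2X/def2-TZVP, -3.2 kcal/mol at ωB97M-V/def2-TZVP; the shift is -2.4 kcal/mol. For this class (401 counted steps), the shift has its median at -2.4 kcal/mol; -2.9 kcal/mol to -2.2 kcal/mol holds eight of ten; this step is among those counted and lies inside that span. With a further step of this class in hand, the reaction energy at ωB97M-V/def2-TZVP is estimated as the one at M06-2X/def2-TZVP less 2.4 kcal/mol; the margin is 0.5 kcal/mol (how far the span above reaches from its median); such a margin covers the move from one level to the other and says nothing of the error left at the second. On this step -0.8 kcal/mol less 2.4 kcal/mol gives -3.2 kcal/mol, which is the value computed at ωB97M-V/def2-TZVP to the tenth.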